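In `O=C1CC[N+:1](=[CH2:5])[N-:4]1.C[C:8]#[C:3]c1ccc(Br)cc1>>C[C:8]1=[C:3](c2ccc(Br)cc2)[N:4]2C(=O)CC[N:1]2[CH2:5]1`, the reacting atoms of the alkyne carry one group each: a methyl group on C8 and a bromophenyl group on C3. On the other partner, C5 is a methylene end joined by a double bond to the positively charged N1, and N4, which bears the negative charge, stands next to the ring carbonyl group. N1 and N4 are bonded to each other inside a five-membered ring that also holds two methylene groups and the carbonyl carbon. As drawn, from left to right, this step is a 1,3-dipolar cycloaddition of an azomethine imine to an alkyne.

Two bonds form, C5-C8 and N4-C3. C5-N1 drops to a single bond, and C8-C3, a triple bond in the alkyne, is drawn as a double bond in the product. The product carries a second five-membered ring, fused to the first along the nitrogen-nitrogen bond.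

The saddle point and the minima on either side of it were optimised at B3LYP-D3(BJ)/def2-SVP; each other level in this discussion is a single point on those structures. What barrier separates the complex of the two partners from the saddle point? How far does that number differ from level to level, for this one saddle point? And what reaction energy comes with each level? What follows is electronic energy at B3LYP-D3(BJ)/def2-SVP in the gas phase, with each barrier counted from the complex of the two partners, wherever nothing else is named.

Two further levels stand beside the level of the geometry, and each is taken against that reference. The one to take up next changes the functional and keeps the basis set. With B3LYP-D3(BJ)/def2-SVP as the reference, ωB97X-D/def2-SVP//B3LYP-D3(BJ)/def2-SVP gives a barrier, counted from the complex of the two partners, that is 3.0 kcal/mol higher, in electronic energy in the gas phase. The remaining level carries that same functional with another basis set. With B3LYP-D3(BJ)/def2-SVP as the reference, ωB97X-D/def2-TZVP//B3LYP-D3(BJ)/def2-SVP gives a barrier, counted from the complex of the two partners, that is 5.5 kcal/mol higher, in electronic energy in the gas phase.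

Now the barriers themselves, beginning from the level of the geometry and taking the other two in the same sequence. One set of structures, the saddle point and the minima on both sides as optimised at B3LYP-D3(BJ)/def2-SVP, gives a barrier in electronic energy above the complex of the two partners in the gas phase of 16.3 kcal/mol at B3LYP-D3(BJ)/def2-SVP, 19.3 kcal/mol at ωB97X-D/def2-SVP and 21.8 kcal/mol at ωB97X-D/def2-TZVP.

The other end of the path holds the bicyclic product, and the three levels can be read in the same sequence there. The calculation assigns the step a -46.7 kcal/mol reaction energy at B3LYP-D3(BJ)/def2-SVP in the gas phase, in electronic energy, between the minima at the two ends of the path. Next in the sequence stands a -53.8 kcal/mol reaction energy at ωB97X-D/def2-SVP//B3LYP-D3(BJ)/def2-SVP in the gas phase, in electronic energy, between the minima at the two ends of the path. Last stands a -46.4 kcal/mol reaction energy at ωB97X-D/def2-TZVP//B3LYP-D3(BJ)/def2-SVP in the gas phase, in electronic energy, between the minima at the two ends of the path.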